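I start with what is drawn: `C[CH2:9][OH:5].COCC(C)(C)[CH:4]=[O:6]>>C[CH:9]=[O:5].COCC(C)(C)[CH2:4][OH:6]`. C9 carries a methyl group, the oxygen O5 and the hydrogen H9. O5 carries H5. The partner is an aldehyde. C4 is its carbonyl carbon, and O6 is double-bonded to it. Next to C4 sits a quaternary carbon. That carbon bears two methyl groups and a methoxymethyl arm.

The step drawn here, read from left to right, is an uncatalysed transfer of two hydrogens from an alcohol to a carbonyl group.

Now I commit to the bond list. H9-C9 breaks. O5-H5 breaks. H9-C4 forms. H5-O6 forms. C9-O5 rises to a double bond. C4-O6 drops to a single bond. On the right I get a new aldehyde, with C9 and O5 as its carbonyl group. I also get a primary alcohol, with the former H9 on C4 and the former H5 on O6.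

What would one expect from these structures alone? The forecaster reasoned that one aldehyde and one primary alcohol are traded for another, so the step should be close to thermoneutral. The transition state should then sit midway between the two ends. The forecaster pictured one continuous ascent and descent with no stable intermediate or shoulder. The forecaster argued that no metal or acid would be present to polarize the carbonyl group. It expected the quaternary carbon next to C4 to push the barrier up. The forecaster reasoned that moving H5 between the two oxygens would be the easier motion. Charge building on O5 should help C9 give up H9. The shift of H9 between the carbons should lag, and H5-O6 should form ahead of H9-C4.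

Time to walk the path from the reactant end. Energies are given in electronic energy at B3LYP-D3(BJ)/def2-SVP in the gas phase and a barrier is counted from the complex of the two partners, unless something else is named. For the bonds, the charges are IAO charges and the bond orders are of Wiberg's kind, in the IAO basis.

H9 and H5 are the atoms I watch. The point at 5% of the stretch of the path in which the bonds change has an electronic energy at B3LYP-D3(BJ)/def2-SVP in the gas phase of 11.2 kcal/mol above the complex of the two partners, with 1.87 Å for H9-C4 (bond order 0.06), 1.66 Å for H5-O6 (0.10), 1.11 Å for H9-C9 (0.87), 0.98 Å for O5-H5 (0.77).

Where does the transition state lie? The transition state comes at 49% of the stretch of the path in which the bonds change. The blind forecast that the transition state would be central holds: at the transition state the four forming and breaking bonds stand, on average, at 49% of their change in bond order; under 40% counts as early and over 60% as late, so it is central; the per cent of the stretch measures something else, the place on the way.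

What about the shape of the path? The blind forecast that the path would run in one stage holds: the path has a single stage.

The climb comes out as a 33.2 kcal/mol barrier at ωB97M-V/def2-TZVP//B3LYP-D3(BJ)/def2-SVP in the gas phase, in electronic energy, above the complex of the two partners. The path itself has a 28.1 kcal/mol barrier at B3LYP-D3(BJ)/def2-SVP in the gas phase, in electronic energy, above the complex of the two partners. The blind forecast of 35.0 kcal/mol for the barrier in electronic energy above the complex of the two partners at B3LYP-D3(BJ)/def2-SVP in the gas phase came out 6.9 kcal/mol too high.

Do the breaking bonds move one after the other? Along the path H9-C9 and O5-H5 change together. Now the sequence of the forming bonds. The blind forecast that H5-O6 would change before H9-C4 along the path stays open: the calculation does not settle it.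

Next I check H9-C4 and H5-O6 again. The point at 77% of the stretch of the path in which the bonds change has an electronic energy at B3LYP-D3(BJ)/def2-SVP in the gas phase of 14.2 kcal/mol above the complex of the two partners, with 1.11 Å for H9-C4 (bond order 0.83), 0.99 Å for H5-O6 (0.72), 1.70 Å for H9-C9 (0.10), 1.51 Å for O5-H5 (0.15). The point at 77% of that stretch is not the path's end: its energy stands 16.3 kcal/mol above the minimum at the product end of the path. The step has a -2.1 kcal/mol reaction energy at B3LYP-D3(BJ)/def2-SVP in the gas phase, in electronic energy, between the minima at the two ends of the path.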